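`O=C1CC[N+:8](=[CH2:1])[N-:4]1.C[C:6]#[C:9]c1ccco1`

The bonds to be made are C1-C9 and N4-C6, as the labels show in `O=C1CC[N+:8](=[CH2:1])[N-:4]1.C[C:6]#[C:9]c1ccco1>>C[C:6]1=[C:9](c2ccco2)[CH2:1][N:8]2CCC(=O)[N:4]21`. As drawn, from left to right, this step is a 1,3-dipolar cycloaddition of an azomethine imine to an alkyne. Two further bonds keep their atoms: C1-N8 drops to a single bond, and C9-C6 drops from a triple to a double bond. The azomethine imine `[CH2:1]=[N+:8]1CCC(=O)[N-:4]1` is a five-membered ring of two adjacent nitrogens, two methylene carbons and a carbonyl carbon. N8 carries the formal positive charge and an exocyclic double bond to the methylene carbon C1. N4 carries the formal negative charge and stands between N8 and the carbonyl carbon. The alkyne `C[C:6]#[C:9]c1ccco1` has two different ends: C6 bears a methyl group, and C9 bears a furan ring, attached through the furan carbon next to the ring oxygen. The new bonds pair C1 with the furan-bearing C9 and N4 with the methyl-bearing C6. In the product `C[C:6]1=[C:9](c2ccco2)[CH2:1][N:8]2CCC(=O)[N:4]12`, a new five-membered ring is made of N4, C6, C9, C1 and N8, and it shares the nitrogen-nitrogen bond with the ring of the azomethine imine. C1 is now a methylene group between N8 and C9, C6 and C9 are the two ends of a ring double bond, and both nitrogens are formally neutral. Electronic energies in the gas phase, barriers from the separated molecules; both levels on geometries from B3LYP-D3(BJ)/def2-SVP. This step's barrier is 2.9 kcal/mol at B3LYP-D3(BJ)/def2-SVP and 7.8 kcal/mol at B3LYP-D3(BJ)/def2-TZVP: it moves by +4.9 kcal/mol. The moves of 392 steps computed alike in its class have the median +4.2 kcal/mol; between +3.2 kcal/mol and +5.2 kcal/mol fall eight of ten moves: this step lies inside that span. For a next step of this class computed alike, add the class's median to its barrier at B3LYP-D3(BJ)/def2-SVP and allow 1.0 kcal/mol either way for the barrier at B3LYP-D3(BJ)/def2-TZVP: for eight of ten or more of the counted steps the allowance was enough. Left as it stands, this step's 2.9 kcal/mol at B3LYP-D3(BJ)/def2-SVP lies 4.9 kcal/mol from its barrier at B3LYP-D3(BJ)/def2-TZVP; counting the median in, the sum is 7.1 kcal/mol, the distance 0.7 kcal/mol: within the allowance. The 392 steps counted do not include this step.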